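`CC[C@@H:7]1[CH:3]=[CH:6][CH:8]=[CH:9]1`

H7-C7 breaks and H7-C9 forms. That is the whole business for the hydrogen. I start from `CC[C@@H:7]1[CH:3]=[CH:6][CH:8]=[CH:9]1`. C7 carries the ethyl group and H7. C7 is joined in the five-membered ring to C3 on one side and to C9 on the other. H7 moves from C7 to the ring neighbour C9.

Now the double bonds. In the reactant they are drawn at C3-C6 and C8-C9. In the product `CC[C:7]1=[CH:3][CH:6]=[CH:8][CH2:9]1` they are drawn at C7-C3 and C6-C8. C7-C3 rises to a double bond. C6-C8 rises to a double bond. C3-C6 drops to a single bond. C8-C9 drops to a single bond. The ethyl group ends up on a carbon of the diene, and C9 becomes the methylene carbon of the ring. Six bonds change in one step. I commit to that.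

The saddle point and the minima on both sides were optimised at B3LYP-D3(BJ)/def2-SVP. Every other level takes over these structures.

What is open? How high is the barrier at the level of the geometries? What do the other levels give for it? Which way does each one move it, and by how much?

I need a convention before any energy: unless something else is named, an energy here is an electronic energy at B3LYP-D3(BJ)/def2-SVP in the gas phase, and a barrier is counted from the reactant at its lowest located minimum. For the climb, keeping the structures of the saddle point and of the minima on both sides as B3LYP-D3(BJ)/def2-SVP gave them, the barrier in electronic energy above the reactant at its lowest located minimum in the gas phase is 24.6 kcal/mol at B3LYP-D3(BJ)/def2-SVP, 25.9 kcal/mol at B3LYP/6-31G(d), 23.4 kcal/mol at B3LYP/def2-SVP, 25.4 kcal/mol at M06-2X/6-31G(d), 23.5 kcal/mol at M06-2X/def2-TZVP and 21.7 kcal/mol at PBE0-D3(BJ)/def2-SVP.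

Next the reaction energies. The calculation gives a -3.4 kcal/mol reaction energy in electronic energy between the separate, relaxed molecules of the two sides at B3LYP-D3(BJ)/def2-SVP in the gas phase. With the other basis set and the same parent name it gives a -4.2 kcal/mol reaction energy in electronic energy between the separate, relaxed molecules of the two sides at B3LYP/6-31G(d)//B3LYP-D3(BJ)/def2-SVP in the gas phase. Then comes a -4.1 kcal/mol reaction energy in electronic energy between the separate, relaxed molecules of the two sides at B3LYP/def2-SVP//B3LYP-D3(BJ)/def2-SVP in the gas phase. Going on, I find a -3.1 kcal/mol reaction energy in electronic energy between the separate, relaxed molecules of the two sides at M06-2X/6-31G(d)//B3LYP-D3(BJ)/def2-SVP in the gas phase. After that there is a -3.2 kcal/mol reaction energy in electronic energy between the separate, relaxed molecules of the two sides at M06-2X/def2-TZVP//B3LYP-D3(BJ)/def2-SVP in the gas phase. The series closes with a -3.7 kcal/mol reaction energy in electronic energy between the separate, relaxed molecules of the two sides at PBE0-D3(BJ)/def2-SVP//B3LYP-D3(BJ)/def2-SVP in the gas phase.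

Now the shifts of the barrier, in the same order of levels. By the calculation, going from B3LYP-D3(BJ)/def2-SVP to B3LYP/6-31G(d)//B3LYP-D3(BJ)/def2-SVP, in electronic energy in the gas phase, raises the barrier, counted from the reactant at its lowest located minimum, by 1.3 kcal/mol. Next, going from B3LYP-D3(BJ)/def2-SVP to B3LYP/def2-SVP//B3LYP-D3(BJ)/def2-SVP, in electronic energy in the gas phase, lowers the barrier, counted from the reactant at its lowest located minimum, by 1.2 kcal/mol. Then, going from B3LYP-D3(BJ)/def2-SVP to M06-2X/6-31G(d)//B3LYP-D3(BJ)/def2-SVP, in electronic energy in the gas phase, moves the barrier, counted from the reactant at its lowest located minimum, by 0.8 kcal/mol, which counts as about the same. Finally, going from B3LYP-D3(BJ)/def2-SVP to PBE0-D3(BJ)/def2-SVP//B3LYP-D3(BJ)/def2-SVP, in electronic energy in the gas phase, lowers the barrier, counted from the reactant at its lowest located minimum, by 2.8 kcal/mol.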